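Student: How high is the barrier when these two molecules join into the five-membered ring, and what does the saddle point look like?

Let us begin with what a forecaster could see before any number existed, and what not. It had the drawn structures, the list of bonds that change, and the method that was going to be used. It had no energy, no length, no bond order and no charge. The step is `N[CH:3]=[O:1].O=[C:5]1O[CH2:4]1>>N[CH:3]1[O:1][C:5](=O)O[CH2:4]1`, and partner A is `O=[C:5]1[CH2:4]O1`, which bears C4 and C5, and partner B is `N[CH:3]=[O:1]`, which bears O1 and C3. From the drawing alone one reads that partner A is a three-membered ring made of C4, C5 and an oxygen atom, with a carbonyl oxygen on C5. Partner B is a carbonyl group, C3 and O1, with an amino group on C3. In the step C3-C4 forms, C5-O1 forms, and C4-C5 breaks. The product `N[CH:3]1[CH2:4]O[C:5](=O)[O:1]1` is a five-membered ring in which C5 carries three oxygen atoms. The reacting atoms C3, O1, C5 and C4 make up a ring of four atoms at the saddle point.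

Now the forecast. The forecaster reasoned that the cost would come from cutting a carbon-carbon single bond of the small ring. It thought that this bond was not the weakest of that ring. It also reasoned, mistakenly, that C3 would have to serve as a carbon nucleophile, a part for which it judged the amide carbon poorly suited; with O1 adding to C5, C3 can in fact keep its usual part as an electrophile. The amino group was expected to help somewhat by enriching O1, and C5 was expected to accept O1 readily. Even so, the forecaster concluded that breaking one bond and making two with poor orbital alignment should cost a great deal of energy. For the geometry, the forecaster argued that C4-C5 should be strongly stretched, because, in its picture of C3 as a nucleophile, the methylene carbon could accept C3 only once the old bond was largely gone. The new C3-C4 contact was expected to remain long. With the breaking bond advanced and the forming bonds moderately developed, the forecaster pictured a saddle point midway between the two ends of the path.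

Let us go through the calculation, geometry to begin with. The bond of the small ring starts from a C4-C5 distance of 1.45 Å at the reactant end of the path, and the optimised saddle point has a C4-C5 distance of 1.74 Å at the transition state. On this bond, the forecast of 2.05 Å for C4-C5 came out 0.31 Å too long. The carbon-carbon contact between the two partners comes next: the same structure shows a C3-C4 distance of 2.39 Å, on the way to a C3-C4 distance of 1.53 Å at the product end of the path. The blind forecast of 2.20 Å for C3-C4 at the transition state came out 0.19 Å too short. The third bond, between carbon and oxygen, stands with a C5-O1 distance of 1.55 Å.

Lengths tell only part of how far a bond has come, and for the rest a convention is needed: by bond order is meant the Wiberg bond order in the IAO basis, by charge the IAO charge. Counted this way, C3-C4 has made 21% of its change in bond order at the transition state, while C5-O1 has made 62% of its change in bond order. For the ring bond, C4-C5 has made 49% of its change in bond order. The two new bonds can be set side by side: the bond order of C3-C4 at the transition state, 0.21, is smaller than that of C5-O1, 0.65. Over the whole set, the three forming and breaking bonds have made 44% of their change in bond order on average at the transition state. As for where that places the saddle point along the path, the blind forecast that the transition state would be central holds: this is a central transition state.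

A look at the electrons belongs here as well. In the computed structure partner B has given up 0.24 e of charge at the transition state. From here on energies come in, and they need one convention: the level is B3LYP-D3(BJ)/def2-SVP in the gas phase and the energies are given in electronic energy, unless something else is named; a barrier is counted from the complex of the two partners. Among the frontier orbitals, the gap from the HOMO of partner B to the LUMO of partner A, 6.8 eV, is smaller than the gap from the HOMO of partner A to the LUMO of partner B, 8.6 eV.

That leaves your question about the height. The path ends with a -31.9 kcal/mol reaction energy in electronic energy between the minima at the two ends of the path at B3LYP-D3(BJ)/def2-SVP in the gas phase. To get there the pair has to pass a barrier in electronic energy above the complex of the two partners at B3LYP-D3(BJ)/def2-SVP in the gas phase that comes to 56.7 kcal/mol. Set against that number, the blind forecast of 55.0 kcal/mol for the barrier in electronic energy above the complex of the two partners at B3LYP-D3(BJ)/def2-SVP in the gas phase came out 1.7 kcal/mol too low, which counts as a hit.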